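`C/[N+:6]([O-:2])=[CH:3]/c1ccc(Cl)cc1.CC(=O)[C:7]#[CH:5]`

Look at the bonds before anything else. Two new bonds have to be made: C3-C5 forms and O2-C7 forms. Nothing is broken outright as drawn; the remaining changes are changes of order among atoms that stay joined.

Here are the two molecules. One is `C/[N+:6]([O-:2])=[CH:3]/c1ccc(Cl)cc1`: C3 is doubly bonded to the positively charged N6, which carries a methyl group and the negatively charged O2, and C3 also bears the chlorophenyl ring. The other is `CC(=O)[C:7]#[CH:5]`: C5 is the end of the triple bond that carries hydrogen, and C7 is the end joined to the acetyl group. The product is `CC(=O)[C:7]1=[CH:5][C@H:3](c2ccc(Cl)cc2)[N:6](C)[O:2]1`. Trace its ring with your finger: O2, C7, C5, C3, N6 and back to O2, five atoms. In the drawings C3-N6 drops to a single bond, and the triple bond of the alkyne is left as a double bond inside the ring. The formal charges on N6 and O2 are gone in the product.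

What is open? Three things. How high is the barrier? Where on the path does the transition state lie? And do the two new bonds close as a pair, or one after the other?

You need two conventions to follow the path. For the energies, the level is B3LYP-D3(BJ)/def2-SVP in the gas phase and the energies are given in electronic energy, unless something else is named; a barrier is counted from the complex of the two partners. For the bonds, by bond order is meant the Wiberg bond order in the IAO basis.

Start at the reactant end, and keep your eye on two distances, carbon to carbon and oxygen to carbon. In the calculation, at 2% of the stretch of the path in which the bonds change the electronic energy at B3LYP-D3(BJ)/def2-SVP in the gas phase is 8.0 kcal/mol above the complex of the two partners, with C3-C5 at 2.61 Å (bond order 0.06), O2-C7 at 2.56 Å (0.05).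

How high does the energy go from the complex? The top of the path is a 17.9 kcal/mol barrier in electronic energy above the complex of the two partners at B3LYP-D3(BJ)/def2-SVP in the gas phase. A single-point energy on the same geometries yields a 20.1 kcal/mol barrier in electronic energy above the complex of the two partners at ωB97M-V/def2-TZVP//B3LYP-D3(BJ)/def2-SVP in the gas phase.

Where does that top lie? According to the computed path, the transition state comes at 40% of the stretch of the path in which the bonds change. At that place the reacting atoms form a ring of five.

Now the question of sequence. Which of the two contacts turns into a bond sooner? As the bond orders show, along the path C3-C5 changes before O2-C7.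

Go on to the product end. What is there to look at now? The same two distances again, beside the energy relative to the complex. Close to the end of the path, at 97% of the stretch of the path in which the bonds change the electronic energy at B3LYP-D3(BJ)/def2-SVP in the gas phase is 20.5 kcal/mol below the complex of the two partners, with C3-C5 at 1.55 Å (bond order 0.95), O2-C7 at 1.45 Å (0.95).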